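`COC(OC)/[CH:9]=[CH:6]\[CH2:1][N:7]=[N+:5]=[N-:4]`

N4-C9 has to be made and N7-C1 has to be broken in `COC(OC)/[CH:9]=[CH:6]\[CH2:1][N:7]=[N+:5]=[N-:4]>>COC(OC)[C@@H:9]([CH:6]=[CH2:1])[N:4]=[N+:5]=[N-:7]`. The step drawn here, read from left to right, is a [3,3]-sigmatropic shift of an allylic azide (Winstein rearrangement). In the reactant, C1 is a methylene carbon joined to C6 and carrying the azide group through N7. C6 and C9 share a carbon-carbon double bond, drawn cis, and each of them bears one hydrogen. C9 also bears a carbon that carries two methoxy groups and one hydrogen. The azide group is a chain of three nitrogens: N7 at the carbon, N5 in the middle with a formal positive charge, and N4 at the free end with a formal negative charge. In the product, N4 is the nitrogen attached to carbon, and N7 is the free end with the formal negative charge. C6-C9 drops to a single bond, and C1-C6 rises to a double bond, which leaves C1 as a methylene end. C9 then bears four different groups: a hydrogen, the azide group through N4, the vinyl group through C6, and the carbon with the two methoxy groups. It is a stereocentre, with one configuration drawn. The geometries are those optimised in the gas phase, and a solvent model enters by single-point energies on them; every barrier is taken from the reactant at its lowest located minimum; the barriers told here are electronic energies, all at B3LYP-D3(BJ)/def2-SVP. This step's barrier stands at 26.1 kcal/mol in the gas phase and at 24.5 kcal/mol in a conductor-like polarizable continuum model of acetonitrile, a shift of -1.6 kcal/mol with the change of medium. Among the steps counted for the class, 140 in all, the shifts centre on a median of -1.7 kcal/mol, with eight of ten inside -2.6 kcal/mol to -0.7 kcal/mol; this step is one of the counted; it lies within that span. When a further step of the class is taken up, the estimate of the barrier in the conductor-like model of acetonitrile is the value in the gas phase less 1.7 kcal/mol, the margin being 1.0 kcal/mol (so far does the span reach from its median); the margin tells how well the one medium's barrier can stand in for the other's, nothing on the continuum model's accuracy; with 1.0 kcal/mol of margin on 1.7 kcal/mol, eight cases of ten share the sign of the shift, while its size runs from -2.6 kcal/mol to -0.7 kcal/mol. For the step at hand, 26.1 kcal/mol less 1.7 kcal/mol gives 24.4 kcal/mol, beside 24.5 kcal/mol computed in the conductor-like model of acetonitrile, so that 0.1 kcal/mol lies between the two, inside the margin; the barrier in the gas phase, left as it is, lies 1.6 kcal/mol from the value computed in the conductor-like model of acetonitrile.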